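When this four-membered ring with a carbonyl group falls apart, which fragments can leave, and how high is the barrier for each?

Both paths start from the same structure, `O=[C:2]1[CH2:4][C@:9](c2ccccn2)(C(F)(F)F)[O:5]1`, and they differ in which opposite pair of ring bonds goes. The molecule carries a four-membered ring. Going round it we meet the carbonyl carbon C2, the methylene carbon C4, then C9, which bears the pyridyl and trifluoromethyl groups, and the ring oxygen O5, which closes back onto C2.

On the loss of carbon dioxide path, `O=[C:2]1[CH2:4][C@:9](c2ccccn2)(C(F)(F)F)[O:5]1>>O=[C:2]=[O:5].FC(F)(F)[C:9](c1ccccn1)=[CH2:4]`, C4-C2 and C9-O5 break. C2 leaves with O5 as carbon dioxide, and O5-C2 rises to a double bond. C4 stays with C9, and C4-C9 rises to a double bond in the remaining alkene.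

On the loss of a ketene path, `O=[C:2]1[CH2:4][C@@:9](c2ccccn2)(C(F)(F)F)[O:5]1>>O=[C:2]=[CH2:4].FC(F)(F)[C:9](c1ccccn1)=[O:5]`, the other pair goes: C4-C9 and O5-C2 break. The reactant is drawn here as the mirror image of the one above, but either enantiomer can take either path. C2 leaves with C4, and C4-C2 rises to a double bond in the ketene. O5 stays with C9, and C9-O5 rises to a double bond in the trifluoromethyl ketone. Each path thus touches all four ring bonds, and C9 ends as an alkene carbon on one path and as a carbonyl carbon on the other.

Several things are open, and the first of them needs a yardstick: the charges are IAO charges and the bond orders are of Wiberg's kind, in the IAO basis, at B3LYP-D3(BJ)/def2-SVP. How far has each path come at its transition state? How high does each barrier stand? And how do the four ring atoms differ between the two transition states?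

Take carbon dioxide loss. In the calculation, the transition state of the loss of carbon dioxide path is central, and on average the two breaking bonds stand at 60% of their change in bond order at the transition state of the loss of carbon dioxide path. Which of its two breaking bonds has gone further? C9-O5 is further along than C4-C2 at the transition state of the loss of carbon dioxide path. This saddle point also has a synchronicity of 0.65 at the transition state of the loss of carbon dioxide path.

Now take ketene loss, where the ring opens at the other two bonds. Here the transition state of the loss of a ketene path is late, and on average the two breaking bonds stand at 63% of their change in bond order at the transition state of the loss of a ketene path. And how do its two breaking bonds stand against each other? O5-C2 and C4-C9 are about equally far along at the transition state of the loss of a ketene path. This saddle point shows a synchronicity of 0.97 at the transition state of the loss of a ketene path.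

With both structures in view, we can turn to the energies. For these, barriers are counted from the reactant at its lowest located minimum; unless something else is named they are given in electronic energy, in the gas phase, at ωB97M-V/def2-TZVP//B3LYP-D3(BJ)/def2-SVP. How high do the two barriers stand? In the computed profiles, going from the loss of carbon dioxide path to the loss of a ketene path raises the barrier in electronic energy above the reactant at its lowest located minimum at ωB97M-V/def2-TZVP//B3LYP-D3(BJ)/def2-SVP in the gas phase by 12.3 kcal/mol, from 47.1 kcal/mol to 59.4 kcal/mol. As for the verdict, the loss of carbon dioxide path is favoured over the loss of a ketene path, of the paths computed. A second pair of barriers stands beside these: the barrier in electronic energy above the reactant at its lowest located minimum at B3LYP-D3(BJ)/def2-SVP in the gas phase on the loss of a ketene path, 54.8 kcal/mol, is higher than that on the loss of carbon dioxide path, 38.6 kcal/mol. What do the two overall equations come to? Here the calculation has it that the reaction energy in electronic energy between the separate, relaxed molecules of the two sides at ωB97M-V/def2-TZVP//B3LYP-D3(BJ)/def2-SVP in the gas phase on the loss of a ketene path, 34.5 kcal/mol, is higher than that on the loss of carbon dioxide path, -9.5 kcal/mol.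

In what do the two transition states differ? Take the progress of the breaking bonds first: the mean share of their change in bond order that the two breaking bonds have made at the transition state of the loss of carbon dioxide path, 60%, and that at the transition state of the loss of a ketene path, 63%, are about the same. Then take the evenness of the change: the synchronicity at the transition state of the loss of a ketene path, 0.97, is larger than that at the transition state of the loss of carbon dioxide path, 0.65.

Now go round the ring and compare the charges atom by atom, keeping in mind where each atom ends on each path. Start at the carbonyl carbon: the charge on C2 at the transition state of the loss of a ketene path, 0.49 e, is more negative than that at the transition state of the loss of carbon dioxide path, 0.58 e. At the ring oxygen, the charge on O5 at the transition state of the loss of a ketene path, -0.47 e, is more positive than that at the transition state of the loss of carbon dioxide path, -0.51 e. At the methylene carbon, the charge on C4 at the transition state of the loss of a ketene path, -0.42 e, is more negative than that at the transition state of the loss of carbon dioxide path, -0.36 e. The carbon with the two substituents comes next: the charge on C9 at the transition state of the loss of carbon dioxide path, 0.15 e, is more negative than that at the transition state of the loss of a ketene path, 0.29 e.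

Does the charge on C9 at the transition state go along with the barrier?

In this pair the lower barrier in electronic energy above the reactant at its lowest located minimum at ωB97M-V/def2-TZVP//B3LYP-D3(BJ)/def2-SVP in the gas phase goes with the less positive charge on C9 at the transition state.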